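I begin with what is drawn: `CN(C)c1ccc(C[S:3][O:2][CH2:9][C:8]#[CH:1])cc1>>CN(C)c1ccc(C[S@:3]([CH:1]=[C:8]=[CH2:9])=[O:2])cc1`. The forecaster thought at once that the lone pair on S3 would attack the terminal alkyne carbon C1 in a single motion. I stop there and read the drawing for myself. S3 holds a benzyl carbon on one side and O2 on the other. The benzene ring behind that carbon carries a dimethylamino group opposite it. O2 is bonded to the methylene carbon C9, C9 is bonded to C8, and C8 is joined by a triple bond to C1. On the right, C1 is bonded to S3, and C1, C8 and C9 form a chain with two double bonds. So C1-S3 forms and C9-O2 breaks. C8-C9 rises to a double bond. O2-S3 rises to a double bond as well. C1-C8 is triple on the left and double on the right. At the transition state S3, O2, C9, C8 and C1 form a ring of five atoms.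

As drawn, from left to right, this step is a [2,3]-sigmatropic rearrangement of a propargylic sulfenate to an allenyl sulfoxide.

Now I go back to what the forecaster reasoned. The forecaster reasoned that the sulfur-oxygen double bond of the product would be far more stable than the weak sulfur-oxygen single bond of the reactant. The forecaster concluded that such a strongly exothermic step should have an early transition state. That saddle point should still resemble the reactant. The forecaster expected C9-O2 to be stretched there yet still close to its starting length. C1-S3 should still be long at that point. The forecaster argued that large soft sulfur with its diffuse lone pairs could begin bonding from a distance. That too would favour a long forming bond. For the barrier, the forecaster assumed that rearrangements of this kind would run near room temperature. The forecaster judged that the remote dimethylamino group would make sulfur slightly more nucleophilic and nudge the barrier down.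

Now I go to the calculation, one question at a time. I take the energy question first. The level is ωB97M-V/def2-TZVP//B3LYP-D3(BJ)/def2-SVP in the gas phase and the energies are given in free energy (low modes after Grimme, 1 M), unless something else is named; a barrier is counted from the minimum at the reactant end of the path. The calculation gives a barrier in free energy (low modes after Grimme, 1 M) above the minimum at the reactant end of the path at ωB97M-V/def2-TZVP//B3LYP-D3(BJ)/def2-SVP in the gas phase that comes to 20.8 kcal/mol. The blind forecast of 17.0 kcal/mol for the barrier in free energy (low modes after Grimme, 1 M) above the minimum at the reactant end of the path at ωB97M-V/def2-TZVP//B3LYP-D3(BJ)/def2-SVP in the gas phase lies 3.8 kcal/mol under the calculated value. Next comes a -5.3 kcal/mol reaction energy in free energy (low modes after Grimme, 1 M) between the minima at the two ends of the path at ωB97M-V/def2-TZVP//B3LYP-D3(BJ)/def2-SVP in the gas phase.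

Then I turn to the geometry, and I take the bond that breaks. It begins as C9-O2 measuring 1.43 Å at the reactant end of the path. The optimised structure of the saddle point has C9-O2 measuring 1.75 Å at the transition state. The forecast of 1.92 Å for C9-O2 is 0.17 Å longer than the calculated value. Now the bond that forms. Its end point is C1-S3 measuring 1.83 Å at the product end of the path. The saddle point itself shows C1-S3 measuring 2.14 Å at the transition state. The forecast of 2.40 Å for C1-S3 is 0.26 Å longer than the calculated value.

Next I ask what the electrons are doing along the way. By bond order is meant the Wiberg bond order in the IAO basis, by charge the IAO charge, at B3LYP-D3(BJ)/def2-SVP. I look at the charges on the ring atoms. S3 starts with 0.31 e on S3 at the reactant end of the path and stands at 0.69 e on S3 at the transition state. O2 starts with -0.50 e on O2 at the reactant end of the path and stands at -0.62 e on O2 at the transition state. The alkyne end has -0.22 e on C1 at the reactant end of the path and then -0.28 e on C1 at the transition state. The methylene end has -0.05 e on C9 at the reactant end of the path and then -0.10 e on C9 at the transition state.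

Now the bonds around the ring. The saddle point carries C8-C9 with a bond order of 1.34, O2-S3 with a bond order of 1.08 and C1-C8 with a bond order of 2.27. The forming and breaking bonds stand as C1-S3 with a bond order of 0.52 and C9-O2 with a bond order of 0.57. How far has each come? C1-S3 has made 62% of its change in bond order, and C9-O2 has made 40% of its change in bond order. At the transition state, C9-O2 is less advanced than C1-S3. On average the two forming and breaking bonds stand at 51% of their change in bond order at the transition state. That leaves the look of the saddle point. The blind forecast that the transition state would be early does not hold: the saddle point is central.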